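How high is the barrier of the step `FC(F)(F)/[CH:1]=[CH:3]/[CH:7]=[CH2:6].COC(=O)C[CH:8]=[O:2]>>COC(=O)C[C@@H:8]1[CH2:6][CH:7]=[CH:3][C@H:1](C(F)(F)F)[O:2]1`, and how does the figure depend on the kind of energy, the level of theory and the medium?

C1 carries the trifluoromethyl group and is one end of the chain C1, C3, C7, C6. C6 is the methylene end of that chain. C8 is the aldehyde carbon, double-bonded to O2, and its methylene neighbour leads on to the ester group. The new bonds are C6-C8 and C1-O2. C7-C3 rises to a double bond. C6-C7 drops to a single bond, C3-C1 drops to a single bond, and C8-O2 drops to a single bond. The product holds a six-membered ring of O2, C1, C3, C7, C6 and C8. The transition state is endo, with its reacting atoms in a ring of six atoms. The step drawn here, read from left to right, is a hetero-Diels-Alder reaction of a diene with a heterodienophile.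

The forecaster reasoned that a carbonyl group would be a poor partner in an uncatalysed reaction. It reasoned that the trifluoromethyl group at C1 would deactivate the diene further, and that the ester would make the aldehyde only somewhat more electrophilic than a plain alkyl aldehyde. The forecaster expected a release of energy from turning two pi bonds into two sigma bonds. It reasoned that the strong carbonyl pi bond and the lost diene conjugation would make that release smaller than in an all-carbon case.

Unless something else is named, an energy here is an electronic energy at ωB97M-V/def2-TZVP on geometries from B3LYP-D3(BJ)/def2-SVP in the gas phase and a barrier is counted from the separated molecules. The step has a 25.6 kcal/mol barrier at ωB97M-V/def2-TZVP//B3LYP-D3(BJ)/def2-SVP in the gas phase, in electronic energy, above the separated molecules. The blind forecast of 34.0 kcal/mol for the barrier in electronic energy above the separated molecules at ωB97M-V/def2-TZVP//B3LYP-D3(BJ)/def2-SVP in the gas phase lies 8.4 kcal/mol over the calculated value.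

The free energy of activation is the difference in free energy between the saddle point and the starting molecules, the quantity that enters the rate constant in transition state theory. Zero-point energy brings a 28.0 kcal/mol barrier at ωB97M-V/def2-TZVP//B3LYP-D3(BJ)/def2-SVP in the gas phase, in electronic energy with zero-point energy, above the separated molecules. Enthalpy gives a 26.9 kcal/mol barrier at ωB97M-V/def2-TZVP//B3LYP-D3(BJ)/def2-SVP in the gas phase, in enthalpy, above the separated molecules. The harmonic free energy comes to a 42.6 kcal/mol barrier at ωB97M-V/def2-TZVP//B3LYP-D3(BJ)/def2-SVP in the gas phase, in free energy (harmonic, 1 atm), above the separated molecules. Another treatment of the low modes yields a 43.1 kcal/mol barrier at ωB97M-V/def2-TZVP//B3LYP-D3(BJ)/def2-SVP in the gas phase, in free energy (low modes after Grimme, 1 atm), above the separated molecules. Changing the standard state gives a 40.7 kcal/mol barrier at ωB97M-V/def2-TZVP//B3LYP-D3(BJ)/def2-SVP in the gas phase, in free energy (harmonic, 1 M), above the separated molecules. With both changes the step shows a 41.2 kcal/mol barrier at ωB97M-V/def2-TZVP//B3LYP-D3(BJ)/def2-SVP in the gas phase, in free energy (low modes after Grimme, 1 M), above the separated molecules.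

Now the level of theory. Keeping the structures of the saddle point and of the minima on both sides as B3LYP-D3(BJ)/def2-SVP gave them, the barrier in electronic energy above the separated molecules in the gas phase is 18.5 kcal/mol at B3LYP-D3(BJ)/def2-SVP, 18.0 kcal/mol at B3LYP-D3(BJ)/6-31G(d), 26.3 kcal/mol at ωB97X-D/6-311+G(d,p) and 25.6 kcal/mol at ωB97M-V/def2-TZVP. Set against the level of the geometries, going from B3LYP-D3(BJ)/def2-SVP to B3LYP-D3(BJ)/6-31G(d)//B3LYP-D3(BJ)/def2-SVP, in electronic energy in the gas phase, moves the barrier, counted from the separated molecules, by 0.5 kcal/mol: the two values count as about the same. For the other functional, going from B3LYP-D3(BJ)/def2-SVP to ωB97X-D/6-311+G(d,p)//B3LYP-D3(BJ)/def2-SVP, in electronic energy in the gas phase, raises the barrier, counted from the separated molecules, by 7.8 kcal/mol.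

The medium comes last. Going from the gas phase to a conductor-like polarizable continuum model of acetonitrile at B3LYP-D3(BJ)/def2-SVP, in electronic energy, raises the barrier, counted from the separated molecules, by 1.9 kcal/mol. The second model gives a close parallel: going from the gas phase to the SMD (solvation model based on density) continuum model of acetonitrile at B3LYP-D3(BJ)/def2-SVP, in electronic energy, raises the barrier, counted from the separated molecules, by 1.8 kcal/mol. Going from the gas phase to a conductor-like polarizable continuum model of toluene at B3LYP-D3(BJ)/def2-SVP, in electronic energy, raises the barrier, counted from the separated molecules, by 1.1 kcal/mol. Its second model reads alike in form: going from the gas phase to the SMD (solvation model based on density) continuum model of toluene at B3LYP-D3(BJ)/def2-SVP, in electronic energy, raises the barrier, counted from the separated molecules, by 1.6 kcal/mol.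

The step leads to the ring product. The two sides show a reaction energy of -29.9 kcal/mol at ωB97M-V/def2-TZVP//B3LYP-D3(BJ)/def2-SVP in the gas phase, in electronic energy, between the separate, relaxed molecules of the two sides. The blind forecast of -20.0 kcal/mol for the reaction energy in electronic energy between the separate, relaxed molecules of the two sides at ωB97M-V/def2-TZVP//B3LYP-D3(BJ)/def2-SVP in the gas phase lies 9.9 kcal/mol over the calculated value. The path shows a reaction energy of -21.6 kcal/mol at ωB97M-V/def2-TZVP//B3LYP-D3(BJ)/def2-SVP in the gas phase, in electronic energy, between the minima at the two ends of the path. It also shows a reaction energy of -19.8 kcal/mol at B3LYP-D3(BJ)/def2-SVP in the gas phase, in electronic energy, between the minima at the two ends of the path.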